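Look at what sits on the reacting atoms in `Br[C:5]([CH:8]=[CH2:1])=[CH2:6].Fc1ccc([CH:4]=[O:7])cc1>>Fc1ccc([C@H:4]2[CH2:1][CH:8]=[C:5](Br)[CH2:6][O:7]2)cc1`. On the diene side a bromine stands on C5, and C5 is double-bonded to the methylene end C6. Next to C5 stands C8, which bears one hydrogen and is double-bonded to the methylene end C1. So the two ends of that chain of four carbons, C1 and C6, carry only hydrogens, and the bromine sits right next to C6. On the other side C4 is an aldehyde carbon: it holds a hydrogen and a phenyl ring with fluorine at the para position, and it is double-bonded to O7.

What has to change? C1-C4 forms and C6-O7 forms, so two bonds form, and the product is a ring of six atoms in which C4 and O7 are neighbours. C8-C5 rises to a double bond, which keeps the bromine on a ring double bond. C1-C8, C5-C6 and C4-O7 each drop to a single bond. As drawn, from left to right, this step is a hetero-Diels-Alder reaction of a diene with a heterodienophile.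

Where do the structures of the calculation come from? The saddle point and the minima on both sides were optimised at B3LYP-D3(BJ)/def2-SVP, and every other level here is a single point on those geometries. At the saddle point the reacting atoms form a ring of six atoms, and its shape is endo.

Two questions are open. How high is the barrier, and how far does that number differ from level to level?

For the energies, unless the sentence names something else, read every energy as electronic energy at B3LYP-D3(BJ)/def2-SVP in the gas phase and every barrier as measured from the separated molecules. Begin with the level of the geometry, where the calculation gives a 21.5 kcal/mol barrier in electronic energy above the separated molecules at B3LYP-D3(BJ)/def2-SVP in the gas phase. And the two sides of the reaction? Between them stands a -22.8 kcal/mol reaction energy in electronic energy between the separate, relaxed molecules of the two sides at B3LYP-D3(BJ)/def2-SVP in the gas phase.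

Now take the basis set. B3LYP-D3(BJ)/def2-TZVP keeps the functional of the geometry's level, so what does it say? Its single point returns a 25.3 kcal/mol barrier in electronic energy above the separated molecules at B3LYP-D3(BJ)/def2-TZVP//B3LYP-D3(BJ)/def2-SVP in the gas phase, along with a -16.4 kcal/mol reaction energy in electronic energy between the separate, relaxed molecules of the two sides at B3LYP-D3(BJ)/def2-TZVP//B3LYP-D3(BJ)/def2-SVP in the gas phase. From B3LYP-D3(BJ)/def2-SVP to B3LYP-D3(BJ)/def2-TZVP//B3LYP-D3(BJ)/def2-SVP the barrier, counted from the separated molecules, rises by 3.8 kcal/mol; both barriers are in electronic energy in the gas phase.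

Next, keep that basis set and change the functional. What do you find with ωB97M-V/def2-TZVP? The answer comes as a 26.9 kcal/mol barrier in electronic energy above the separated molecules at ωB97M-V/def2-TZVP//B3LYP-D3(BJ)/def2-SVP in the gas phase, beside a -24.5 kcal/mol reaction energy in electronic energy between the separate, relaxed molecules of the two sides at ωB97M-V/def2-TZVP//B3LYP-D3(BJ)/def2-SVP in the gas phase. From B3LYP-D3(BJ)/def2-SVP to ωB97M-V/def2-TZVP//B3LYP-D3(BJ)/def2-SVP the barrier, counted from the separated molecules, rises by 5.4 kcal/mol; both barriers are in electronic energy in the gas phase.

One level remains. Its single point brings a 30.3 kcal/mol barrier in electronic energy above the separated molecules at B3LYP/6-31G(d)//B3LYP-D3(BJ)/def2-SVP in the gas phase, with a -16.7 kcal/mol reaction energy in electronic energy between the separate, relaxed molecules of the two sides at B3LYP/6-31G(d)//B3LYP-D3(BJ)/def2-SVP in the gas phase. From B3LYP-D3(BJ)/def2-SVP to B3LYP/6-31G(d)//B3LYP-D3(BJ)/def2-SVP the barrier, counted from the separated molecules, rises by 8.8 kcal/mol; both barriers are in electronic energy in the gas phase.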